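`CN(C)C(=O)[C:1]1=[CH:11][C@H:5]2[O:7][C:2](=O)[C@:10]1(Cl)[CH:8]=[CH:3]2`

Two bonds have to break, C10-C2 and C5-O7, in this reaction: `CN(C)C(=O)[C:1]1=[CH:11][C@H:5]2[O:7][C:2](=O)[C@:10]1(Cl)[CH:8]=[CH:3]2>>O=[C:2]=[O:7].CN(C)C(=O)[c:1]1[c:10](Cl)[cH:8][cH:3][cH:5][cH:11]1`. As drawn, from left to right, this step is a retro-Diels-Alder loss of carbon dioxide from the bicyclic adduct of a 2-pyrone and an alkyne. What do you have on the left? You have one molecule, built on a six-membered carbon ring that is spanned by a bridge of two atoms, an ester group. C5 and C10 are the two bridgeheads. From C10 the carbon ring runs through C1 and C11 to C5, and also through C8 and C3 to C5. The bridge runs from C5 through O7 to C2 and on to C10. Now look at what sits on these atoms. C2 carries a carbonyl oxygen beside O7, C5 carries a hydrogen, C10 carries the chlorine, and C1 bears the dimethylamide group. What do you have on the right? You have two molecules. One is carbon dioxide, `O=[C:2]=[O:7]`, made up of C2, O7 and that carbonyl oxygen. The other is `CN(C)C(=O)[c:1]1[cH:11][cH:5][cH:3][cH:8][c:10]1Cl`, a benzene ring with the dimethylamide group on C1 and the chlorine on its neighbour C10. Which bonds are new? None of them joins two atoms that were apart in the reactant. Bonds already in place change their order instead: O7-C2 rises to a double bond, C10-C8, C10-C1, C3-C5 and C5-C11 gain double-bond character in the benzene ring, and C1-C11 and C8-C3, drawn double on the left, become bonds of that same ring. The comparison is of electronic energies in the gas phase; both levels are run on one set of geometries, from B3LYP-D3(BJ)/def2-SVP; reaction energies are differences between the separate, relaxed molecules of the two sides. From B3LYP-D3(BJ)/def2-SVP to ωB97M-V/def2-TZVP this step's reaction energy goes from -51.2 kcal/mol to -47.5 kcal/mol: a shift of +3.7 kcal/mol. Over 367 counted steps of this class, the median shift is +3.6 kcal/mol and eight of ten fall between +3.0 kcal/mol and +4.4 kcal/mol; this step, one of those counted, lies inside that span. With a further step of this class in hand, the estimate of the reaction energy at ωB97M-V/def2-TZVP is the value at B3LYP-D3(BJ)/def2-SVP plus 3.6 kcal/mol, give or take 0.8 kcal/mol, that span's farthest reach from its median; the margin tells how well the one level can stand in for the other in this class, not how accurate either is. Worked on this step, -51.2 kcal/mol plus 3.6 kcal/mol makes -47.6 kcal/mol, against -47.5 kcal/mol at ωB97M-V/def2-TZVP, 0.1 kcal/mol away, inside the margin.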